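What barrier does the calculation give for the step `CC(=O)O/[CH:7]=[CH:8]/[CH:4]=[CH2:9].C1CC1[CH:2]=[S:1]>>CC(=O)O[C@H:7]1[CH:8]=[CH:4][CH2:9][C@H:2](C2CC2)[S:1]1`, where does that barrier stand among the steps of its class, and what does that say for a next step of the class? In the diene `CC(=O)O/[CH:7]=[CH:8]/[CH:4]=[CH2:9]` an acetoxy group sits on the terminal carbon C7, joined through its ester oxygen, while the other terminal carbon, C9, is a methylene end; in the thiocarbonyl compound `C1CC1[CH:2]=[S:1]` a cyclopropyl group and one hydrogen sit on C2, which is double-bonded to S1. The step drawn here, read from left to right, is a hetero-Diels-Alder reaction of a diene with a thiocarbonyl compound. The diene's chain runs from C7 through C8 and C4 to C9, with double bonds at C7-C8 and C4-C9. Two bonds form: C9-C2 and C7-S1. C2-S1, C8-C7 and C9-C4 each drop to a single bond, and C4-C8 rises to a double bond. The transition state is exo, and its reacting atoms form a ring of six atoms. The product `CC(=O)O[C@H:7]1[CH:8]=[CH:4][CH2:9][C@H:2](C2CC2)[S:1]1` is a six-membered ring containing one sulfur atom, in which C7 bears the acetoxy group and C2 bears the cyclopropyl group.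

Counted from the separated molecules: electronic energies, gas phase, geometries from B3LYP-D3(BJ)/def2-SVP throughout. 15.0 kcal/mol at B3LYP/def2-SVP, 4.2 kcal/mol at B3LYP-D3(BJ)/def2-SVP: this step's barrier moves by -10.8 kcal/mol between the two. The class's own record, 148 steps computed alike: a median move of -12.4 kcal/mol, eight of ten from -14.7 kcal/mol to -9.6 kcal/mol: this step lies inside that span. Take the barrier at B3LYP/def2-SVP of a next step computed alike and add the median of its class; the barrier at B3LYP-D3(BJ)/def2-SVP should lie within 2.8 kcal/mol of that: for eight of ten or more of the counted steps the allowance was enough. By themselves this step's two barriers differ by 10.8 kcal/mol; the sum comes to 2.6 kcal/mol with the median, 1.6 kcal/mol away: within the allowance. This step does not belong to the 148 steps counted.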